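I start with the drawing. The azide `C[N:6]=[N+:3]=[N-:4]` carries a methyl group on N6. N4 is its terminal nitrogen, with the formal negative charge as drawn, and N3 sits between them with the formal positive charge. The alkyne `C[C:7]#[C:2]c1ccccn1` has a methyl group on C7 and a 2-pyridyl ring on C2. The alkyne `C[C:7]#[C:2]c1c(F)c(F)c(F)c(F)c1F` keeps that methyl group on C7 and has a pentafluorophenyl ring on C2. Now I write out the reaction: `C[N:6]=[N+:3]=[N-:4].C[C:7]#[C:2]c1ccccn1>>C[n:6]1[n:3][n:4][c:2](-c2ccccn2)[c:7]1C`. N6-C7 forms. N4-C2 forms. The product ring has five atoms. The second member is `C[N:6]=[N+:3]=[N-:4].C[C:7]#[C:2]c1c(F)c(F)c(F)c(F)c1F>>C[n:6]1[n:3][n:4][c:2](-c2c(F)c(F)c(F)c(F)c2F)[c:7]1C`, with the same labels. I commit to one statement about the change: it sits right on C2, and C2 is an atom that gains a bond.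

The forecaster reasoned that the five fluorines would pull density out of the alkyne. It reasoned that this should lower the empty orbital of the alkyne and sharpen its interaction with the filled orbital of the azide. It thought the 2-pyridyl ring would withdraw in the same direction with a much milder effect. The forecaster expected the pentafluorophenyl member to have the lower barrier. It expected the gap to stay limited since both rings should pull the same way.

Unless something else is named, barriers are counted from the complex of the two partners and given in electronic energy, in the gas phase, at ωB97M-V/def2-TZVP//B3LYP-D3(BJ)/def2-SVP. The blind forecast that the pentafluorophenyl member would have the lower barrier holds: the barrier in electronic energy above the complex of the two partners at ωB97M-V/def2-TZVP//B3LYP-D3(BJ)/def2-SVP in the gas phase for the 2-pyridyl member, 27.1 kcal/mol, is higher than that for the pentafluorophenyl member, 25.4 kcal/mol. The barrier in electronic energy above the complex of the two partners at ωB97M-V/def2-TZVP//B3LYP-D3(BJ)/def2-SVP in the gas phase of the 2-pyridyl member lies 1.7 kcal/mol above that of the pentafluorophenyl member. On the size of that gap, the blind forecast of 2.0 kcal/mol for the gap by which the pentafluorophenyl member would lie below the other, both barriers taken in electronic energy above the complex of the two partners at ωB97M-V/def2-TZVP//B3LYP-D3(BJ)/def2-SVP in the gas phase, came out 0.3 kcal/mol too large, which counts as a hit.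

Now I turn to each transition state. Bond orders are Wiberg bond orders in the IAO basis and charges are IAO charges, at B3LYP-D3(BJ)/def2-SVP. The ring sits on C2. The bond to ask about is N4-C2, and then N6-C7. N4-C2 and N6-C7 are about equally far along at the transition state of the 2-pyridyl member. I make the same check on the pentafluorophenyl member. At the transition state of the pentafluorophenyl member, N6-C7 and N4-C2 are about equally far along.

Next I lay the two structures side by side. Across the pair, the two members are about the same in the share of its change in bond order that N6-C7 has made, the share of its change in bond order that N4-C2 has made, the charge on N6, the charge on C7 and the charge on C2, all at the transition state. That leaves one reacting atom to look at, the azide end N4. In the calculation, the charge on N4 at the transition state of the pentafluorophenyl member, -0.15 e, is more positive than that at the transition state of the 2-pyridyl member, -0.18 e.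

Where along the path do the two stand? The transition state is early in both members.

Where does the step end? The two products are `Cc1c(-c2ccccn2)nnn1C` and `Cc1c(-c2c(F)c(F)c(F)c(F)c2F)nnn1C`. For this pair, the reaction energy in electronic energy between the minima at the two ends of the path at ωB97M-V/def2-TZVP//B3LYP-D3(BJ)/def2-SVP in the gas phase for the pentafluorophenyl member, -69.6 kcal/mol, is higher than that for the 2-pyridyl member, -73.4 kcal/mol.

One check remains, on the barriers at the geometry's own method. The calculation also gives a 24.1 kcal/mol barrier in electronic energy above the complex of the two partners at B3LYP-D3(BJ)/def2-SVP in the gas phase for the 2-pyridyl member. Beside it stands a 22.5 kcal/mol barrier in electronic energy above the complex of the two partners at B3LYP-D3(BJ)/def2-SVP in the gas phase for the pentafluorophenyl member.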